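`CCS/[CH:4]=[CH:9]/[CH:5]=[CH2:6].FC[CH:2]=[O:3]`

The diene carries an ethylthio group on C4, at one end of its carbon chain, while C6 at the other end is a bare methylene end, and C9 and C5 lie between them. The aldehyde carries a fluoromethyl group on its carbonyl carbon C2, which is double-bonded to O3. The reaction as drawn is `CCS/[CH:4]=[CH:9]/[CH:5]=[CH2:6].FC[CH:2]=[O:3]>>CCS[C@@H:4]1[CH:9]=[CH:5][CH2:6][O:3][C@H:2]1CF`. The step drawn here, read from left to right, is a hetero-Diels-Alder reaction of a diene with a heterodienophile. In the drawn product, C4-C2 and C6-O3 form, so a six-membered ring closes through C4, C9, C5, C6, O3 and C2. C2-O3, C4-C9 and C5-C6 each drop to a single bond, and C9-C5 rises to a double bond.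

The forecaster reasoned that the ethylthio group made the diene electron-rich and raised its occupied frontier orbital. The forecaster reasoned that the fluoromethyl group lowered the empty orbital of the aldehyde. The barrier should then sit below that of an unsubstituted diene with a plain aldehyde. The forecaster judged the pairing of C4 with C2 to be unfavourable for the polarization of the diene. O3 was thought to be a poorer partner than an alkene end in bonding to C6. The barrier should come from weighing the electronic activation against these drawbacks. The forecaster reasoned that exchanging two pi bonds for two new sigma bonds would release energy. The strong carbon-oxygen double bond should make that gain smaller than with an all-carbon partner. The lost conjugation of the diene should trim the gain further.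

For what follows, energies are given in electronic energy at ωB97M-V/def2-TZVP//B3LYP-D3(BJ)/def2-SVP in the gas phase and a barrier is counted from the separated molecules, unless something else is named. The calculation gives a 25.6 kcal/mol barrier at ωB97M-V/def2-TZVP//B3LYP-D3(BJ)/def2-SVP in the gas phase, in electronic energy, above the separated molecules. The blind forecast of 24.0 kcal/mol for the barrier in electronic energy above the separated molecules at ωB97M-V/def2-TZVP//B3LYP-D3(BJ)/def2-SVP in the gas phase lies 1.6 kcal/mol under the calculated value and counts as a hit.

The same saddle point can now be taken through the kinds of energy. Adding zero-point energy gives a 28.7 kcal/mol barrier at ωB97M-V/def2-TZVP//B3LYP-D3(BJ)/def2-SVP in the gas phase, in electronic energy with zero-point energy, above the separated molecules. Enthalpy comes next, with a 27.3 kcal/mol barrier at ωB97M-V/def2-TZVP//B3LYP-D3(BJ)/def2-SVP in the gas phase, in enthalpy, above the separated molecules. The harmonic treatment of free energy brings a 43.4 kcal/mol barrier at ωB97M-V/def2-TZVP//B3LYP-D3(BJ)/def2-SVP in the gas phase, in free energy (harmonic, 1 atm), above the separated molecules. Treating the low modes after Grimme brings a 43.3 kcal/mol barrier at ωB97M-V/def2-TZVP//B3LYP-D3(BJ)/def2-SVP in the gas phase, in free energy (low modes after Grimme, 1 atm), above the separated molecules. A standard state fixes the reference at which each species is counted, and for a dissolved species this is a fixed molar concentration in place of a fixed gas pressure. On that molar reference, the harmonic treatment yields a 41.5 kcal/mol barrier at ωB97M-V/def2-TZVP//B3LYP-D3(BJ)/def2-SVP in the gas phase, in free energy (harmonic, 1 M), above the separated molecules. With the low modes after Grimme, the corresponding figure is a 41.4 kcal/mol barrier at ωB97M-V/def2-TZVP//B3LYP-D3(BJ)/def2-SVP in the gas phase, in free energy (low modes after Grimme, 1 M), above the separated molecules.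

The count can also start from the minimum at the reactant end of the path, where the two partners form a complex. From that minimum, the electronic energy comes to a 27.8 kcal/mol barrier at ωB97M-V/def2-TZVP//B3LYP-D3(BJ)/def2-SVP in the gas phase, in electronic energy, above the complex of the two partners. The free energy with low modes after Grimme and the molar reference comes to a 31.6 kcal/mol barrier at ωB97M-V/def2-TZVP//B3LYP-D3(BJ)/def2-SVP in the gas phase, in free energy (low modes after Grimme, 1 M), above the complex of the two partners.

The path ends at the product. The step has a reaction energy of -24.1 kcal/mol at ωB97M-V/def2-TZVP//B3LYP-D3(BJ)/def2-SVP in the gas phase, in electronic energy, between the minima at the two ends of the path. The geometry method gives a reaction energy of -22.3 kcal/mol at B3LYP-D3(BJ)/def2-SVP in the gas phase, in electronic energy, between the minima at the two ends of the path. The separated species have a reaction energy of -27.7 kcal/mol at ωB97M-V/def2-TZVP//B3LYP-D3(BJ)/def2-SVP in the gas phase, in electronic energy, between the separate, relaxed molecules of the two sides. The blind forecast of -20.0 kcal/mol for the reaction energy in electronic energy between the separate, relaxed molecules of the two sides at ωB97M-V/def2-TZVP//B3LYP-D3(BJ)/def2-SVP in the gas phase lies 7.7 kcal/mol over the calculated value.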